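Let us put the step on the board: `[BH3-:1][NH3+:7].Cc1ccc(/[CH:5]=[N:6]/C)cc1>>[BH2:1][NH2:7].Cc1ccc([CH2:5][NH:6]C)cc1`.

Start with what stands on the reacting atoms. B1 carries three hydrogens, H1 among them, and a formal negative charge. N7 is joined to B1, carries three hydrogens, H7 among them, and has a formal positive charge. On the other molecule, C5 bears one hydrogen and a benzene ring with a methyl group on it, and N6 bears a methyl group. Between C5 and N6 there is a double bond as drawn.

As drawn, from left to right, this step is a transfer of two hydrogens from an amine borane to an imine.

Reading across the arrow, B1-H1 breaks and H1-C5 forms. On the other end, H7-N7 breaks and H7-N6 forms. C5-N6 drops to a single bond.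

The saddle point and the minima on both sides are optimised at B3LYP-D3(BJ)/def2-SVP, and every other level here is a single point on those structures. So we have two questions on the board. How high is this saddle point at each level? And how far does each of those numbers stand from the one at the level of the optimisation?

For everything that comes, the level is B3LYP-D3(BJ)/def2-SVP in the gas phase and the energies are given in electronic energy, unless something else is named; a barrier is counted from the separated molecules.

The saddle point as optimised carries a barrier of 7.0 kcal/mol in electronic energy above the separated molecules at B3LYP-D3(BJ)/def2-SVP in the gas phase. The first single point brings a barrier of 16.9 kcal/mol in electronic energy above the separated molecules at B3LYP/6-31G(d)//B3LYP-D3(BJ)/def2-SVP in the gas phase. With the basis set of the optimisation kept and another functional in place, we have a barrier of 4.8 kcal/mol in electronic energy above the separated molecules at PBE0-D3(BJ)/def2-SVP//B3LYP-D3(BJ)/def2-SVP in the gas phase.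

Three single points remain, and all three share a second basis set. The one we take up now carries a barrier of 12.8 kcal/mol in electronic energy above the separated molecules at M06-2X/def2-TZVP//B3LYP-D3(BJ)/def2-SVP in the gas phase. Next on the board stands a barrier of 12.9 kcal/mol in electronic energy above the separated molecules at ωB97X-D/def2-TZVP//B3LYP-D3(BJ)/def2-SVP in the gas phase. The last of the three brings a barrier of 14.0 kcal/mol in electronic energy above the separated molecules at ωB97M-V/def2-TZVP//B3LYP-D3(BJ)/def2-SVP in the gas phase.

Now the two sides of the arrow, with the products pulled apart as well. The optimised minima give a reaction energy in electronic energy between the separate, relaxed molecules of the two sides at B3LYP-D3(BJ)/def2-SVP in the gas phase that comes to -23.1 kcal/mol. The same single points, in the same order, open with a reaction energy in electronic energy between the separate, relaxed molecules of the two sides at B3LYP/6-31G(d)//B3LYP-D3(BJ)/def2-SVP in the gas phase that comes to -20.0 kcal/mol and a reaction energy in electronic energy between the separate, relaxed molecules of the two sides at PBE0-D3(BJ)/def2-SVP//B3LYP-D3(BJ)/def2-SVP in the gas phase that comes to -24.0 kcal/mol. The three that share the second basis set carry a reaction energy in electronic energy between the separate, relaxed molecules of the two sides at M06-2X/def2-TZVP//B3LYP-D3(BJ)/def2-SVP in the gas phase that comes to -25.6 kcal/mol, a reaction energy in electronic energy between the separate, relaxed molecules of the two sides at ωB97X-D/def2-TZVP//B3LYP-D3(BJ)/def2-SVP in the gas phase that comes to -25.5 kcal/mol and a reaction energy in electronic energy between the separate, relaxed molecules of the two sides at ωB97M-V/def2-TZVP//B3LYP-D3(BJ)/def2-SVP in the gas phase that comes to -24.8 kcal/mol.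

Back to the saddle point and our second question, going through the levels once more in the same order. We begin with the first single point: set against B3LYP-D3(BJ)/def2-SVP, B3LYP/6-31G(d)//B3LYP-D3(BJ)/def2-SVP raises the barrier, counted from the separated molecules, by 10.0 kcal/mol, both in electronic energy in the gas phase. For the next one on the board, set against B3LYP-D3(BJ)/def2-SVP, PBE0-D3(BJ)/def2-SVP//B3LYP-D3(BJ)/def2-SVP lowers the barrier, counted from the separated molecules, by 2.2 kcal/mol, both in electronic energy in the gas phase. Then set against B3LYP-D3(BJ)/def2-SVP, M06-2X/def2-TZVP//B3LYP-D3(BJ)/def2-SVP raises the barrier, counted from the separated molecules, by 5.8 kcal/mol, both in electronic energy in the gas phase. In the same way, set against B3LYP-D3(BJ)/def2-SVP, ωB97X-D/def2-TZVP//B3LYP-D3(BJ)/def2-SVP raises the barrier, counted from the separated molecules, by 5.9 kcal/mol, both in electronic energy in the gas phase. And for the last of the five, set against B3LYP-D3(BJ)/def2-SVP, ωB97M-V/def2-TZVP//B3LYP-D3(BJ)/def2-SVP raises the barrier, counted from the separated molecules, by 7.1 kcal/mol, both in electronic energy in the gas phase.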